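Start with what hangs on the reacting atoms in `CN1[C:8]2(O)[N:6]=[CH:4][CH:5]12`. C8 carries a hydroxyl group and is bonded to two nitrogens: the ring nitrogen that bears the methyl group, and N6. C5 carries one hydrogen and is bonded to that same methylated nitrogen and to C4. C4 is drawn with a double bond to N6. So there are two small rings sharing one edge: a three-membered ring of the methylated nitrogen, C5 and C8, and a four-membered ring of C8, N6, C4 and C5. The shared edge is C8-C5.

In the product `Cn1[c:8](O)[n:6][cH:4][cH:5]1` that shared edge is gone and a single five-membered ring with both nitrogens remains. C8-C5 breaks. The other ring bonds on the list, C5-C4, C4-N6 and C8-N6, stay in place as links.

The forecaster reasoned that opening both small rings into a delocalized five-membered ring should release a great deal of energy. It reasoned that the hydroxyl group and the two nitrogens on C8 could steady whatever character develops there as the bond lengthens, and that the neighbours of C5 could do likewise. From this the forecaster expected a transition state reached soon after the start. With a single bond breaking, it expected no intermediate on the way. The barrier was expected to be low.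

Now walk the path and keep an eye on the shared edge. Two conventions are needed: barriers are counted from the minimum at the reactant end of the path; unless something else is named they are given in electronic energy, in the gas phase, at B3LYP-D3(BJ)/def2-SVP; the bond orders are of Wiberg's kind, in the IAO basis and the charges are IAO charges.

How does the shared edge stand in the opening part of the stretch? The calculation gives this answer: at 24% of the stretch of the path in which the bonds change the electronic energy at B3LYP-D3(BJ)/def2-SVP in the gas phase is 6.3 kcal/mol above the minimum at the reactant end of the path, with C8-C5 at 1.59 Å (bond order 0.78).

Where does the top of the hill lie? According to the calculation, the transition state comes at 58% of the stretch of the path in which the bonds change. On the position, the blind forecast that the transition state would be early does not hold: judged by how far the bond changes have come, the transition state is central.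

Next look at the same bond on the product side of the top. There, at 77% of the stretch of the path in which the bonds change the electronic energy at B3LYP-D3(BJ)/def2-SVP in the gas phase is 8.6 kcal/mol above the minimum at the reactant end of the path, with C8-C5 at 1.81 Å (bond order 0.31).

Does anything interrupt the walk between the two ends? On the shape of the path, the blind forecast that the path would run in one stage holds: the path runs in one stage.

What remains is the height of the hill. For the opening of the bicycle the calculation gives a barrier of 10.7 kcal/mol in electronic energy above the minimum at the reactant end of the path at B3LYP-D3(BJ)/def2-SVP in the gas phase. On the same geometries the second method gives a barrier of 12.0 kcal/mol in electronic energy above the minimum at the reactant end of the path at ωB97M-V/def2-TZVP//B3LYP-D3(BJ)/def2-SVP in the gas phase. As for the height, the blind forecast of 15.0 kcal/mol for the barrier in electronic energy above the minimum at the reactant end of the path at B3LYP-D3(BJ)/def2-SVP in the gas phase came out 4.3 kcal/mol too high.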